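The question is which bonds change in `[CH:1]#[CH:6].c1coc([S:5][OH:8])c1>>c1coc([S@@:5]([CH:6]=[CH2:1])=[O:8])c1`, and between which named atoms. S5 bears a furan ring, bound at the ring carbon next to the ring oxygen, and also O8, which carries H8; C1 and C6 are the two carbons of acetylene, each with a hydrogen of its own. The step drawn here, read from left to right, is a syn addition of a sulfenic acid to an alkyne over five centres, giving the vinyl sulfoxide. On the left stand acetylene, `[CH:1]#[CH:6]`, and the sulfenic acid, `[OH:8][S:5]c1ccco1`; on the right stands one molecule, the vinyl sulfoxide `[CH2:1]=[CH:6][S@@:5](=[O:8])c1ccco1`. H8 passes from O8 to C1: the C1-H8 bond is new, and the O8-H8 bond is gone. The other new bond, C6-S5, joins the sulfur to the remaining acetylene carbon. C1-C6 is drawn triple on the left and double on the right; S5-O8 is drawn single on the left and double on the right. In the product C1 is a methylene end bearing the former H8 and its own hydrogen, C6 bears one hydrogen, and S5 bears the furan ring, O8 and C6, with a defined configuration as drawn. Electronic energies in the gas phase are used throughout; the geometries come from B3LYP-D3(BJ)/def2-SVP and stay the same at both levels; a reaction energy is the difference between the separate, relaxed molecules of the two sides. At B3LYP-D3(BJ)/def2-SVP this step's reaction energy is -21.5 kcal/mol; at B3LYP-D3(BJ)/def2-TZVP it is -27.5 kcal/mol: a shift of -6.0 kcal/mol. Within the class, over 339 counted steps, the shift has its median at -6.0 kcal/mol; -6.6 kcal/mol to -4.5 kcal/mol holds eight of ten; this step is among those counted and lies inside that span. With a further step of this class in hand, the estimate of the reaction energy at B3LYP-D3(BJ)/def2-TZVP is the value at B3LYP-D3(BJ)/def2-SVP less 6.0 kcal/mol; 1.5 kcal/mol is the margin, as far as that span reaches from the median; it is the shift's spread that the margin measures: how near either level comes to the true value is another matter. On this step -21.5 kcal/mol less 6.0 kcal/mol gives -27.5 kcal/mol, which is the value computed at B3LYP-D3(BJ)/def2-TZVP to the tenth; the rule aside, 6.0 kcal/mol separates the value at B3LYP-D3(BJ)/def2-SVP from the value at B3LYP-D3(BJ)/def2-TZVP.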